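How high is the barrier to turning the amide bond in this quinoline-bearing piperazine? The molecule is drawn as `c1cc(Cl)cc2nccc(c12)NCCN1C[CH2:4][N:2]([CH2:1]C1)[C:7](=[O:3])[CH2:5][NH2:6]`. A chlorine-bearing quinoline carries an amino group, and an ethylene chain runs from that group to one nitrogen of a piperazine ring. The opposite ring nitrogen, N2, lies between the ring methylene groups C1 and C4 and bears an aminoacetyl group, made up of the carbonyl carbon C7, its oxygen O3, the methylene C5 and the amine nitrogen N6. The moving part is C7-N2. No bond forms or breaks: this is a turn around the carbon-nitrogen bond in a tertiary amide. The side of O3 is held by C1 in the starting form and by C4 in the final form. C1 and C4 are alike in the drawing, so any gap between the ends comes from the shape of the rest. Energies and structures rest on a neural network potential, OrbMol v2.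

The forecaster began by treating C7-N2 as a true amide bond, with the lone pair of N2 shared into the carbonyl at C7, and reasoned that rotation had to break this overlap, which accounted for nearly all of the barrier. Simple dialkyl amides in the gas phase served as the reference, with nothing around the molecule to stabilise the more polar planar form. Two features were then taken to trim that barrier a little. The small acyl group left some strain in the planar form for twisting to relieve, and as N2 pyramidalised, its freed lone pair could accept a weak hydrogen bond from the amine on C5 and lower the saddle. The two ends seemed almost equal, since they differed only in which ring methylene lay beside O3, and only the distant ring nitrogen with its long chain was thought to tell those groups apart (mistakenly, as it is placed alike to both in the drawing), unless that chain folded differently. At the saddle, with the partial double bond lost and N2 pyramidal, the forecaster looked for a clear stretch of the axis.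

The energies come first in the calculation. Gas-phase electronic energy is meant, measured from the starting form. The path crosses a saddle point 14.6 kcal/mol above the start. The path began from a single starting conformer. For the barrier the guess was 16.0 kcal/mol, 1.4 kcal/mol too high. Counted from the start, the final form is 3.2 kcal/mol higher, which leaves a barrier of 11.4 kcal/mol for the way back. For the end minus the start the guess stood at 0.2 kcal/mol, 3.0 kcal/mol too low.

The geometry can then be followed along the same path. The dihedral angle O3-C7-N2-C1 runs from about 0° in the starting form to 64° at the top of the barrier and to about 170° in the final form. At the top of the barrier the torsion angle O3-C7-N2-C4 comes to -58°; it is about -175° in the starting form and about 0° in the final form. At the top of the barrier C1 and C4 straddle the carbonyl plane and lean toward O3. The total of the bond angles around N2 is 360° in the starting form, about 330° at the top of the barrier and 360° in the final form. Only one of the two paths over the top was computed. The carbonyl unit and its side chain take their own course. At the top of the barrier C7-O3 reads 1.20 Å; it is 1.22 Å in the starting form and 1.22 Å in the final form. C7-C5 goes from 1.52 Å in the starting form to 1.51 Å at the top of the barrier and to 1.52 Å in the final form. The group joined through C5-C7 turns as well: The torsion angle N6-C5-C7-O3 is about -110° in the starting form, 137° at the top of the barrier and about 105° in the final form. The axis itself remains the last test of the forecast. In the starting form C7-N2 is 1.36 Å, at the top of the barrier 1.45 Å, in the final form 1.37 Å. For the axis at the saddle point the guess, 1.45 Å, equals what was computed. Every figure in this account rests on a single energy surface. The potential approximates ωB97M-V/def2-TZVPD.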